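`[H]/N=[C:6]1/[N:7]=[CH:3]NC[N:4]1C`

Notes to self, ring contraction step. Start with the ring in which the bonds change: at the saddle point the reacting atoms N4, C3, N7 and C6 form a ring of four. The whole step is `[H]/N=[C:6]1/[N:7]=[CH:3]NC[N:4]1C>>C[N:4]1CN[CH:3]1[N:7]=[C:6]=N`.

Reading the reactant `[H]/N=[C:6]1/[N:7]=[CH:3]NC[N:4]1C`: a six-membered ring. C6 carries the imine group outside the ring and is bonded inside the ring to N4 (the nitrogen with the methyl group) and to N7. N7 is double-bonded to C3, and C3 goes on to the ring nitrogen that bears a hydrogen, then a methylene, then back to N4.

Reading the product `C[N:4]1CN[CH:3]1[N:7]=[C:6]=N`: a four-membered ring made of N4, the methylene, the nitrogen with the hydrogen, and C3. C3 now carries N7 as a substituent, and N7, C6 and the end nitrogen make a chain with two double bonds.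

So the bookkeeping is this. N4-C3 forms. N4-C6 breaks. C3-N7 drops to a single bond. C6-N7 rises to a double bond. In effect N4 hands over its place on C6 for a place on C3, and C6 leaves the ring.

Geometries: the saddle point and the minima on both sides were optimised at B3LYP-D3(BJ)/def2-SVP; every other level below is a single point on those structures.

Questions to keep open while reading on. How high is the climb for a four-atom shift of this kind? How much does the number move when the level changes? What does the dispersion term do to it? Where does the product end of the path lie?

Convention: what follows is electronic energy at B3LYP-D3(BJ)/def2-SVP in the gas phase wherever nothing else is named, with each barrier counted from the minimum at the reactant end of the path.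

For the climb at the geometry's own level the calculation gives a barrier of 71.8 kcal/mol in electronic energy above the minimum at the reactant end of the path at B3LYP-D3(BJ)/def2-SVP in the gas phase. For the product end it gives a 33.1 kcal/mol reaction energy in electronic energy between the minima at the two ends of the path at B3LYP-D3(BJ)/def2-SVP in the gas phase.

Now the same functional with the dispersion term taken off. The calculation gives a barrier of 71.9 kcal/mol in electronic energy above the minimum at the reactant end of the path at B3LYP/def2-SVP//B3LYP-D3(BJ)/def2-SVP in the gas phase. As for the term itself, at B3LYP-D3(BJ)/def2-SVP, in electronic energy, the D3(BJ) dispersion term moves the barrier, counted from the minimum at the reactant end of the path, by 0.1 kcal/mol, which counts as about the same. The product end comes out as a 31.4 kcal/mol reaction energy in electronic energy between the minima at the two ends of the path at B3LYP/def2-SVP//B3LYP-D3(BJ)/def2-SVP in the gas phase.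

Next level in the list. The calculation gives a barrier of 69.2 kcal/mol in electronic energy above the minimum at the reactant end of the path at M06-2X/def2-TZVP//B3LYP-D3(BJ)/def2-SVP in the gas phase, and alongside it a 30.7 kcal/mol reaction energy in electronic energy between the minima at the two ends of the path at M06-2X/def2-TZVP//B3LYP-D3(BJ)/def2-SVP in the gas phase. Against the geometry's own level, going from B3LYP-D3(BJ)/def2-SVP to M06-2X/def2-TZVP//B3LYP-D3(BJ)/def2-SVP, in electronic energy in the gas phase, lowers the barrier, counted from the minimum at the reactant end of the path, by 2.7 kcal/mol.

Then the remaining level. The calculation gives a barrier of 66.8 kcal/mol in electronic energy above the minimum at the reactant end of the path at ωB97M-V/def2-TZVP//B3LYP-D3(BJ)/def2-SVP in the gas phase, and alongside it a 30.1 kcal/mol reaction energy in electronic energy between the minima at the two ends of the path at ωB97M-V/def2-TZVP//B3LYP-D3(BJ)/def2-SVP in the gas phase. Against the geometry's own level, going from B3LYP-D3(BJ)/def2-SVP to ωB97M-V/def2-TZVP//B3LYP-D3(BJ)/def2-SVP, in electronic energy in the gas phase, lowers the barrier, counted from the minimum at the reactant end of the path, by 5.0 kcal/mol.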